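Bonds to make in `O/[N:3]=[CH:4]\O.C/[CH:5]=[CH:6]\N>>C[CH:5]1[CH:4](O)[N:3](O)[CH:6]1N`: C5-C4 and C6-N3; bonds that drop to a single bond: C6-C5 and C4-N3. In this step, as in every member of its class, a carbon-carbon bond forms, a carbon-nitrogen bond forms, a carbon-carbon double bond becomes a single bond and a carbon-nitrogen double bond becomes a single bond; the members are steps that start from two molecules, all from a public data set and recomputed here. Membership goes by the changing bonds and by which of them share an atom, not by what else the molecules bear; the largest member has 10 non-hydrogen atoms. One molecule, `O/[N:3]=[CH:4]\O`, is an open chain of four heavy atoms built around the C4-N3 double bond. N3 carries a hydroxyl group and has no hydrogen. C4 carries a hydroxyl group and one hydrogen. As drawn, the two hydroxyl groups stand on the same side of that double bond. The other molecule, `C/[CH:5]=[CH:6]\N`, is also a chain of four heavy atoms, this one built around the C6-C5 double bond. C5 carries a methyl group and one hydrogen, and C6 carries an amino group and one hydrogen. As drawn, the methyl and amino groups likewise stand on the same side of their double bond. At the saddle point the reacting atoms form a ring of four atoms. New in the product, `C[CH:5]1[CH:4](O)[N:3](O)[CH:6]1N`, is a saturated four-membered ring of three carbons and one nitrogen. Its hydroxyl groups sit on N3 and C4, its methyl group on C5 and its amino group on C6, so each ring atom bears one group outside the ring. Barriers from the separated molecules, in electronic energy, in the gas phase, on geometries optimised at B3LYP-D3(BJ)/def2-SVP. This step's barrier reads 50.9 kcal/mol at B3LYP/def2-SVP and 45.0 kcal/mol at B3LYP-D3(BJ)/def2-SVP, a move by -5.9 kcal/mol. Over 85 steps of the class, computed alike, that change has a median of -7.2 kcal/mol; its middle eight tenths run from -8.4 kcal/mol to -5.9 kcal/mol: this step lies at the upper edge of that span. What carries over to a next step computed alike is the barrier at B3LYP/def2-SVP plus the class's median, with an allowance of 1.3 kcal/mol, as an estimate of the barrier at B3LYP-D3(BJ)/def2-SVP: eight of ten or more of the counted steps lay inside. With nothing added this step's barriers at B3LYP/def2-SVP and at B3LYP-D3(BJ)/def2-SVP lie 5.9 kcal/mol apart; the sum with the median, 43.7 kcal/mol, is 1.3 kcal/mol off, within the allowance. This step is one of the 85 steps counted.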